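Bonds to make and break in `[CH2:1]=[S+:6][O-:3].C1C[CH:9]=[CH:7]C1>>C1C[C@H:9]2[CH2:1][S:6][O:3][C@H:7]2C1`: C1-C9 and O3-C7 form, no bond breaks outright, C1-S6 drops to a single bond and C9-C7 drops to a single bond.

The step drawn here, read from left to right, is a 1,3-dipolar cycloaddition of a sulfine (a thiocarbonyl oxide) to an alkene.

On the left, the sulfine is a chain of three atoms: C1 is a methylene end with two hydrogens, double-bonded to S6, which carries the formal plus charge, and O3 on S6 carries the formal minus charge. Its partner is cyclopentene, a five-membered ring with its double bond between C7 and C9; each of these two carbons bears one hydrogen and one ring methylene. On the right stands one neutral bicycle: a five-membered ring of C9, C1, S6, O3 and C7, fused to the carbocycle along C7-C9. C7 and C9 are both stereocentres as drawn.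

Electronic energies in the gas phase are used throughout; a reaction energy is the difference between the separate, relaxed molecules of the two sides; one set of geometries, optimised at B3LYP-D3(BJ)/def2-SVP, serves both levels. For this step the calculation gives a reaction energy of -48.3 kcal/mol at B3LYP-D3(BJ)/def2-SVP and of -31.3 kcal/mol at B3LYP-D3(BJ)/def2-TZVP, a shift of +17.0 kcal/mol. Among the 512 steps counted for this class, the same change of level shifts the reaction energy by +18.3 kcal/mol in the median, by +17.3 kcal/mol to +19.8 kcal/mol in eight of ten; this step is among those counted and lies under that span. For a further step in this class, the reaction energy at B3LYP-D3(BJ)/def2-TZVP is estimated as the one at B3LYP-D3(BJ)/def2-SVP plus 18.3 kcal/mol, usually to within 1.5 kcal/mol, as far as that span reaches from the median; what the margin covers is the shift's spread among the counted steps, not the error of either level. For this step the rule yields -48.3 kcal/mol plus 18.3 kcal/mol, that is -30.0 kcal/mol; the calculation at B3LYP-D3(BJ)/def2-TZVP has -31.3 kcal/mol, 1.3 kcal/mol away, inside the margin; a step beyond the span's end nearer the median can still lie inside the margin, which is the span's longer side.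

How often such an estimate holds was counted on some computed cases of the class; for further cases it may hold less often.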